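Which bonds have to be made and broken in `CC[C:1](/[CH:6]=[N:4]/c1ccc(C#N)cc1)=[N+:9]=[N-:7]>>CC[c:1]1[cH:6][n:4](-c2ccc(C#N)cc2)[n:7][n:9]1`, and how high is the barrier of this step?

As drawn, from left to right, this step is a ring closure of an alpha-diazoimine to a 1,2,3-triazole.

N4-N7 forms, joining the imine nitrogen N4 to the terminal nitrogen of the diazo group, N7. No bond breaks outright. N4-C6 and C1-N9 drop to single bonds, and C6-C1 rises to a double bond.

In the reactant `CC[C:1](/[CH:6]=[N:4]/c1ccc(C#N)cc1)=[N+:9]=[N-:7]`, C1 carries an ethyl group, the diazo group and C6. The diazo group runs from C1 through N9, the central nitrogen with the formal positive charge, to N7, the terminal nitrogen with the formal negative charge. C6 bears one hydrogen and is double-bonded to N4. N4 carries a phenyl ring, and that ring has a cyano group para to the nitrogen. The atoms N7, N9, C1, C6 and N4 form an open chain, so a bond between its two ends closes a ring.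

The product `CC[c:1]1[cH:6][n:4](-c2ccc(C#N)cc2)[n:7][n:9]1` is a neutral five-membered ring of three nitrogen atoms and two carbon atoms, and the formal charges of the diazo group are gone. What is new in it is the link between the two former chain ends, which leaves N4 with its cyanophenyl group as a ring nitrogen bonded to N7.

Barriers from the minimum at the reactant end of the path, in electronic energy, in the gas phase, on geometries optimised at B3LYP-D3(BJ)/def2-SVP.

From B3LYP-D3(BJ)/def2-SVP to ωB97M-V/def2-TZVP this step's barrier goes from 7.2 kcal/mol to 9.4 kcal/mol: by +2.2 kcal/mol.

The class's own record, 39 steps computed alike: a median move of +2.3 kcal/mol, eight of ten from +2.0 kcal/mol to +2.3 kcal/mol: this step lies inside that span.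

For a next step of this class computed alike, add the class's median to its barrier at B3LYP-D3(BJ)/def2-SVP and allow 0.3 kcal/mol either way for the barrier at ωB97M-V/def2-TZVP: no fewer than eight of ten counted steps lay within the allowance.

If nothing is added, this step's barrier at B3LYP-D3(BJ)/def2-SVP is 2.2 kcal/mol off the one at ωB97M-V/def2-TZVP; the median puts the sum at 9.5 kcal/mol, a distance of 0.1 kcal/mol: within the allowance.

The 39 steps counted do not include this step.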